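Groups at the reacting atoms, straight from the drawing `CC[C:8]#[N+:3][O-:9].COC(=O)[C:4](CO)=[CH2:7]>>CC[C:8]1=[N:3][O:9][C@:4](CO)(C(=O)OC)[CH2:7]1`: an ethyl group on C8, a hydroxymethyl group and a methyl ester group on C4, and a bare methylene end at C7. The step drawn here, read from left to right, is a 1,3-dipolar cycloaddition of a nitrile oxide to an alkene. In the nitrile oxide `CC[C:8]#[N+:3][O-:9]`, C8, N3 and O9 stand in a row, with a triple bond between C8 and N3, a formal positive charge on N3 and a formal negative charge on O9. The alkene `[CH2:7]=[C:4](CO)C(=O)OC` has its double bond between C4 and C7. Two bonds form: C8-C7 and O9-C4. C7-C4 drops to a single bond, and C8-N3 is drawn as a double bond in the product. The product `CC[C:8]1=[N:3][O:9][C@:4](CO)(C(=O)OC)[CH2:7]1` carries no formal charges, has a ring of five atoms as drawn, and has C4 drawn with one defined configuration. At the transition state the reacting atoms form a ring of five atoms, and the carbonyl group on C4 is s-trans, its oxygen on the side of its bond to C4 away from the double bond C7-C4. All barriers rest on electronic energies from B3LYP-D3(BJ)/def2-SVP; every barrier is taken from the separated molecules; a solvent model enters by single points alone, on the geometries optimised in the gas phase. The barrier of this step is 4.9 kcal/mol in the gas phase, 5.9 kcal/mol in a conductor-like polarizable continuum model of acetonitrile, and the shift is +1.0 kcal/mol. With 1,540 steps of this class counted, this change of medium moves the barrier by +1.6 kcal/mol in the median; +0.8 kcal/mol to +3.0 kcal/mol covers eight of ten steps; this step belongs to those counted and lies within that span. As for a further step of this class, to get the barrier in the conductor-like model of acetonitrile, add 1.6 kcal/mol to the one in the gas phase, plus or minus 1.4 kcal/mol (so far does the span reach from its median); the margin tells how well the one medium's barrier can stand in for the other's, nothing on the continuum model's accuracy; more than half of the median shift is margin here (1.4 kcal/mol of 1.6 kcal/mol): the direction carries to a further step, the size much less so. On the present step 4.9 kcal/mol plus 1.6 kcal/mol comes out at 6.5 kcal/mol; computed in the conductor-like model of acetonitrile, the barrier is 5.9 kcal/mol, and that leaves 0.6 kcal/mol, inside the margin; had nothing been added, 1.0 kcal/mol would lie between the two.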